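The step `C[Se@@:8]([CH2:1][C:5](C(F)(F)F)=[CH2:9])=[O:2]>>C[Se:8][O:2][CH2:9][C:5](C(F)(F)F)=[CH2:1]` has one bond to make, C9-O2, and one to break, C1-Se8. The step drawn here, read from left to right, is a [2,3]-sigmatropic rearrangement of an allylic sulfoxide or selenoxide (the Mislow-Evans type).

The reactant is a single molecule whose selenium atom, Se8, carries three groups as drawn: a methyl group, the oxygen O2 on a drawn double bond, and an allyl chain attached through the methylene carbon C1. That chain runs from C1 to C5, which carries the trifluoromethyl group, and C5 is joined by the drawn carbon-carbon double bond to the methylene carbon C9. No bond to the methyl group or to the trifluoromethyl group is made or broken in this step. The drawn chain O2, Se8, C1, C5, C9 holds five atoms, and the new bond C9-O2 joins its two ends. At the saddle point the reacting atoms form a ring of five atoms. Three further bonds change order as drawn: C5-C1 rises to a double bond, C9-C5 drops to a single bond, and Se8-O2 drops to a single bond.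

What is new in the product is the link through O2 between Se8 and C9: Se8 now bears the methyl group and O2, C9 is a methylene carbon bonded to oxygen, and C1 is a terminal methylene carbon of the double bond. The reactant is drawn with a defined configuration at Se8, its one stereocentre, and the product is drawn with no stereocentre.

Gas phase, electronic energies, barriers from the reactant at its lowest located minimum; the geometries come from B3LYP-D3(BJ)/def2-SVP. This step's barrier reads 9.0 kcal/mol at B3LYP/def2-SVP and 8.0 kcal/mol at B3LYP-D3(BJ)/def2-SVP, a move by -1.0 kcal/mol. That move has a median of -0.8 kcal/mol in its class (114 steps computed alike) and runs from -1.5 kcal/mol to +0.1 kcal/mol in eight of ten: this step lies inside that span. The barrier at B3LYP/def2-SVP with the class's median added came within 0.9 kcal/mol of the barrier at B3LYP-D3(BJ)/def2-SVP in eight of ten or more of these steps: allow for as much on a next step of the class. On this step itself 9.0 kcal/mol with the median added gives 8.2 kcal/mol, 0.2 kcal/mol from the 8.0 kcal/mol at B3LYP-D3(BJ)/def2-SVP: within that allowance; taken as it is, the barrier at B3LYP/def2-SVP misses that at B3LYP-D3(BJ)/def2-SVP by 1.0 kcal/mol; this step is one of the 114 steps counted.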